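Notes to self on `C=[C:9](/[C:5](C)=[N:2]/N)[CH2:8]O>>C=[C:9]=[C:5](C)[N:2](N)[CH2:8]O`. What sits where, read off the drawing. C9 is an alkene carbon carrying a terminal methylene group, the hydroxymethyl carbon C8, and C5. C5 bears a methyl group and is double-bonded to N2, and N2 carries an amino group. C8 is a saturated carbon with a hydroxyl group on it. In the product `C=[C:9]=[C:5](C)[N:2](N)[CH2:8]O`, C8 sits on N2, and C9 is the middle carbon of an allene.

Bookkeeping on the bonds. C8-N2 forms. C8-C9 breaks. C5-C9 rises to a double bond, and C5-N2 drops to a single bond. The four reacting atoms C8, C9, C5 and N2 make a four-membered ring at the saddle point, with the hydroxymethyl carbon handed from one end of the three-atom chain to the other.

What would one expect without any numbers? The forecaster reasoned that a thermal shift of a saturated carbon over so short a span should be unfavourable, so the bonding to C8 would be weak at both ends. It thought that the hydroxyl group on C8 and the amino group on N2 might help a little, but it expected that neither would remove the basic cost of the four-membered array. The forecaster argued that the product should lose the conjugation of the hydrazone, so the step should cost energy and the barrier should be high. The forecaster pictured both partial bonds as long, with the carbon-carbon bond expected to be stretched beyond its midpoint. By change in bond order, it expected the breaking bond to be further along than the forming one.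

Now the geometry of the saddle point. The calculation gives 2.27 Å for C8-N2 and 2.38 Å for C8-C9 at the transition state. On the forming bond: the forecast of 2.00 Å for C8-N2 came out 0.27 Å too short. On the breaking bond: the forecast of 2.20 Å for C8-C9 came out 0.18 Å too short.

How much bonding is there at these distances? A definition for later use: by bond order is meant the Wiberg bond order in the IAO basis, by charge the IAO charge, at B3LYP-D3(BJ)/def2-SVP on the data set's geometries. The calculation gives C8-N2 with a bond order of 0.31 at the transition state and C8-C9 with a bond order of 0.37. The backbone of the ring shows C5-C9 with a bond order of 1.38 and C5-N2 with a bond order of 1.46. On how much each has changed: C8-N2 has made 31% of its change in bond order, and C8-C9 has made 63% of its change in bond order. On the two compared: the blind forecast that C8-C9 would be further along than C8-N2 at the transition state holds: at the transition state, C8-N2 is less advanced than C8-C9. For the pair as a whole, the two forming and breaking bonds have made 47% of their change in bond order on average at the transition state, and this is a central transition state.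

Is there charge on the migrating carbon? The calculation puts a charge of -0.02 e on C8 at the transition state, with a charge of -0.14 e on C9 and a charge of -0.16 e on N2.

Then the energies. Convention: energies are given in electronic energy at B3LYP-D3/TZVP in the gas phase, unless something else is named, and a barrier is counted from the reactant as the data set optimised it on its own. Bond orders and charges are ours, at B3LYP-D3(BJ)/def2-SVP on the geometries of the RGD1 data set; the energies are that set's own, at B3LYP-D3/TZVP; the set assigned the saddle point to this reaction with a trained classifier, and it reports no path followed from it at a DFT level. The calculation gives a barrier in electronic energy at B3LYP-D3/TZVP in the gas phase (above the reactant as the data set optimised it on its own) that comes to 87.9 kcal/mol. On that height: the blind forecast of 52.0 kcal/mol for the barrier in electronic energy at B3LYP-D3/TZVP in the gas phase (above the reactant as the data set optimised it on its own) came out 35.9 kcal/mol too low. Comparing the two sides, the calculation gives a reaction energy in electronic energy at B3LYP-D3/TZVP in the gas phase (between the molecules of the two sides, each as the data set optimised it on its own) that comes to 25.4 kcal/mol. For the way back, it gives a reverse barrier of 62.5 kcal/mol in electronic energy at B3LYP-D3/TZVP in the gas phase (above the product as the data set optimised it on its own).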